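`C[Si-:7](C)[S@H+:3]CCc1ccc(Br)cc1`

Notes to self, on what "the barrier" means for one saddle point.

Silicon Si7 carries two methyl groups and a formal negative charge. Its neighbour S3 carries a formal positive charge, the hydrogen H3 and a two-carbon chain that ends in a para-bromophenyl ring. The whole thing as drawn: `C[Si-:7](C)[S@H+:3]CCc1ccc(Br)cc1>>C[SiH:7](C)[S:3]CCc1ccc(Br)cc1`. Reading the two sides against each other, Si7-H3 forms and S3-H3 breaks, and both formal charges are gone on the right. As drawn, from left to right, this step is a shift of a hydrogen from sulfur to silicon in the Lewis adduct of a silylene with a single thiol molecule, the second half of the insertion into the S-H bond, computed in the gas phase.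

Three things are open. How high is the saddle point between the two ends? Does that number stay put as I go from one kind of energy to the next? And from which point on the energy surface is it counted?

The setting, unless another is named: electronic energy, ωB97M-V/def2-TZVP//B3LYP-D3(BJ)/def2-SVP, the gas phase, with a barrier measured from the reactant at its lowest located minimum. For the hydrogen on its way from S3 to Si7, the calculation finds a 13.7 kcal/mol barrier above the reactant at its lowest located minimum, in electronic energy at ωB97M-V/def2-TZVP//B3LYP-D3(BJ)/def2-SVP in the gas phase.

Now the ladder of energy kinds, beginning from that number. Zero-point energy is the first rung, and with it the step has an 11.5 kcal/mol barrier above the reactant at its lowest located minimum, in electronic energy with zero-point energy at ωB97M-V/def2-TZVP//B3LYP-D3(BJ)/def2-SVP in the gas phase. Enthalpy is next, and here the step shows an 11.2 kcal/mol barrier above the reactant at its lowest located minimum, in enthalpy at ωB97M-V/def2-TZVP//B3LYP-D3(BJ)/def2-SVP in the gas phase. On the following rung the step has an 11.9 kcal/mol barrier above the reactant at its lowest located minimum, in free energy (harmonic, 1 atm) at ωB97M-V/def2-TZVP//B3LYP-D3(BJ)/def2-SVP in the gas phase. The same move can also be read as a shift: going from electronic energy to free energy (harmonic, 1 atm) at B3LYP-D3(BJ)/def2-SVP in the gas phase lowers the barrier, counted from the reactant at its lowest located minimum, by 1.8 kcal/mol.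

The low modes come next. The treatment after Grimme gives each vibration an entropy between that of a harmonic oscillator and that of a free rotor, closer to the rotor the softer the vibration, while zero-point energy and enthalpy stay harmonic. With the low modes handled this way, the step has an 11.7 kcal/mol barrier above the reactant at its lowest located minimum, in free energy (low modes after Grimme, 1 atm) at ωB97M-V/def2-TZVP//B3LYP-D3(BJ)/def2-SVP in the gas phase.

What about the standard state? The harmonic treatment, with the standard state changed, gives an 11.9 kcal/mol barrier above the reactant at its lowest located minimum, in free energy (harmonic, 1 M) at ωB97M-V/def2-TZVP//B3LYP-D3(BJ)/def2-SVP in the gas phase. The treatment after Grimme, with that same standard state, gives an 11.7 kcal/mol barrier above the reactant at its lowest located minimum, in free energy (low modes after Grimme, 1 M) at ωB97M-V/def2-TZVP//B3LYP-D3(BJ)/def2-SVP in the gas phase.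

Then the zero. Everything on the ladder starts from the reactant at its lowest located minimum. The path of this step has a minimum at its reactant end, and that is a starting point of its own. Counted from that end of the path, the same saddle point has an 11.5 kcal/mol barrier above the minimum at the reactant end of the path, in electronic energy at ωB97M-V/def2-TZVP//B3LYP-D3(BJ)/def2-SVP in the gas phase.

One question remains: where does the step lead? The step has a -58.5 kcal/mol reaction energy between the minima at the two ends of the path, in electronic energy at ωB97M-V/def2-TZVP//B3LYP-D3(BJ)/def2-SVP in the gas phase. It also has a -56.5 kcal/mol reaction energy between the minima at the two ends of the path, in electronic energy at B3LYP-D3(BJ)/def2-SVP in the gas phase.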